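Take the groups around the reacting atoms in `c1c(C2=C(CCCCCC)C[C@@H]3[C@@]2([C:2](=[CH2:3])c2ccccc2)CN(C)C3)cccc1.C1CC[CH:1]CC1>>C(CCC)CCC1=C([C@]2([C@@H](C1)CN(C2)C)[C:2]([CH2:3][CH:1]1CCCCC1)c1ccccc1)c1ccccc1`. C3 is a methylene end with two hydrogens, joined by its double bond to C2. C2 carries a phenyl ring, and its third neighbour is a ring carbon that bears no hydrogen. That carbon is shared by two five-membered rings, one of which holds a nitrogen bearing a methyl group. And the partner? C1 is the radical carbon of the cyclohexyl radical, and it bears one hydrogen. Between the two sides, C3-C1 forms and C3-C2 drops to a single bond. In the product, C2 is the radical centre.

What happens here is an attack of a carbon radical on the unsubstituted end of a vinyl arene.

What would you predict from the structures alone? The forecaster expected an early transition state with the forming bond long. It reasoned that the phenyl group should lower the barrier by stabilising the developing radical. The forecaster reasoned that the quaternary centre would twist the phenyl ring partly out of the alkene plane. It expected some cost at the secondary radical centre too. The forecaster assumed that dispersion attraction between the partners would offset part of this. And the energy of the whole step? The forecaster reasoned that a carbon-carbon sigma bond replacing a pi bond would make the step strongly downhill. Benzylic stabilisation should add to that. It expected the stabilisation of the cyclohexyl radical and the branched carbon at the new bond to trim the exothermicity. It reasoned that the quaternary centre beside the product radical should prevent full overlap with the phenyl ring.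

Now for numbers, under one convention: the zero is the separated molecules, with gas-phase electronic energy, where nothing else is named. Behind energies and structures stands OrbMol v2, which is a neural network potential.

How high is the saddle point? The calculation arrives at a barrier that comes to 2.6 kcal/mol in electronic energy above the separated molecules. The blind guess of 4.5 kcal/mol for the barrier in electronic energy above the separate molecules ended up 1.9 kcal/mol too high. A single initial conformer underlies the barrier.

That is bare electronic energy, so what changes with the kind of energy? The treatment of low modes after Grimme places each vibration's entropy between that of a harmonic oscillator and that of a free rotor, closer to the rotor the softer the vibration, while zero-point energy and enthalpy stay harmonic. With that treatment you find a barrier that comes to 18.6 kcal/mol in free energy (298 K and 1 atm, low modes treated after Grimme) above the isolated molecules. Free energy in place of electronic energy lifts the barrier from the separated molecules by 16.0 kcal/mol.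

Now change the zero of the count. What do you get? Here you read a barrier that comes to 8.4 kcal/mol in electronic energy above the partners' complex. The electronic barrier is 5.8 kcal/mol higher from the two partners' complex than from the separated molecules. The free-energy counterpart is a barrier that comes to 10.5 kcal/mol in free energy above the complex of the two partners.

Where does the step lead? The calculation reports a reaction energy that comes to -35.2 kcal/mol in electronic energy between the separate, relaxed molecules of both sides. The blind forecast of -27.0 kcal/mol for the reaction energy in electronic energy between the separate, relaxed molecules of the two sides was 8.2 kcal/mol too high. You also have a reaction energy that comes to -29.3 kcal/mol in electronic energy between the path's two minima (a count that starts at the reactant complex). The potential was fitted to ωB97M-V with def2-TZVPD. A fit to DFT on steps of this kind raised the energy of the separated reactants by four tenths of a kcal/mol.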